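The bonds to be made in `CC(C)(C)/[CH:9]=[N+:5](/C)[O-:4].C[CH:3]=[CH2:7]>>CC(C)(C)[C@H:9]1[N:5](C)[O:4][C@@H:3](C)[CH2:7]1` are C9-C7 and O4-C3. C9-N5 drops to a single bond, and C7-C3 drops to a single bond.

The step drawn here, read from left to right, is a 1,3-dipolar cycloaddition of a nitrone to an alkene.

Which atoms meet? On the left, C9 carries a tert-butyl group and is double-bonded to N5, which also holds a methyl group and O4. In the other molecule, C3 carries a methyl group and C7 is a methylene end. On the right, C9, N5, O4, C3 and C7 stand in a ring of five atoms, with the tert-butyl group on C9 and the methyl group on C3.

Where was the geometry found? The saddle point and the minima on both sides were optimised at B3LYP-D3(BJ)/def2-SVP. At that saddle point the reacting atoms form a ring of five atoms, and the transition state is exo. Every other level is a single point on those structures.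

How high is the barrier at the geometry's own level, and what do the two other levels give? Here the level is B3LYP-D3(BJ)/def2-SVP in the gas phase, energies are told in electronic energy and a barrier is measured from the separated molecules, save where something else is named. The calculation gives a barrier that comes to 12.0 kcal/mol in electronic energy above the separated molecules at B3LYP-D3(BJ)/def2-SVP in the gas phase.

What does the first single point make of the step? It yields a barrier that comes to 15.2 kcal/mol in electronic energy above the separated molecules at PBE0-D3(BJ)/def2-TZVP//B3LYP-D3(BJ)/def2-SVP in the gas phase. The second single point returns a barrier that comes to 18.3 kcal/mol in electronic energy above the separated molecules at ωB97X-D/def2-TZVP//B3LYP-D3(BJ)/def2-SVP in the gas phase.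

Now the reaction energies. At the geometry's own level the step comes with a -30.9 kcal/mol reaction energy in electronic energy between the separate, relaxed molecules of the two sides at B3LYP-D3(BJ)/def2-SVP in the gas phase. The first single point yields a -33.3 kcal/mol reaction energy in electronic energy between the separate, relaxed molecules of the two sides at PBE0-D3(BJ)/def2-TZVP//B3LYP-D3(BJ)/def2-SVP in the gas phase. The second one returns a -32.3 kcal/mol reaction energy in electronic energy between the separate, relaxed molecules of the two sides at ωB97X-D/def2-TZVP//B3LYP-D3(BJ)/def2-SVP in the gas phase.

How large is the shift in the barrier against the geometry's own level? Going from B3LYP-D3(BJ)/def2-SVP to PBE0-D3(BJ)/def2-TZVP//B3LYP-D3(BJ)/def2-SVP, in electronic energy in the gas phase, raises the barrier, counted from the separated molecules, by 3.2 kcal/mol. For the remaining level, going from B3LYP-D3(BJ)/def2-SVP to ωB97X-D/def2-TZVP//B3LYP-D3(BJ)/def2-SVP, in electronic energy in the gas phase, raises the barrier, counted from the separated molecules, by 6.3 kcal/mol.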